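Which groups sit on or next to the reacting atoms of `C[Si](C)(C)C[C@@H:2]1[CH2:8][C:1](=O)[CH2:9]1>>C[Si](C)(C)C[CH:2]=[CH2:9].O=[C:1]=[CH2:8]`? C2 carries one hydrogen and a trimethylsilylmethyl group, whose methylene carbon joins C2 to a silicon bearing three methyl groups. C1 carries the carbonyl oxygen. C8 and C9 are methylene carbons with two hydrogens each, and both are bonded to C1 and to C2.

As drawn, from left to right, this step is a [2+2] cycloreversion of a cyclobutanone to a ketene and an alkene.

What is the left side? The cyclobutanone `C[Si](C)(C)C[CH:2]1[CH2:8][C:1](=O)[CH2:9]1` is one molecule with a four-membered carbon ring, and C2 is no stereocentre: it has a stereo mark in the reaction drawing only because the labels tell C8 from C9.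

What is the right side? It holds two separate molecules. The alkene `[CH2:9]=[CH:2]C[Si](C)(C)C` has its double bond between C2 and C9, and C2 is no stereocentre there either. The ketene `[CH2:8]=[C:1]=O` has C1 doubly bonded to its oxygen and to C8.

Which bonds are gone, and which are new? C8-C2 breaks and C9-C1 breaks, and these two bonds share no atom. C8-C1 rises to a double bond, and C2-C9 rises to a double bond. No pair of atoms that is unbonded on the left is joined on the right.

All energies are electronic energies in the gas phase; one set of geometries, optimised at B3LYP-D3(BJ)/def2-SVP, serves both levels; by reaction energy is meant the difference between the separate, relaxed molecules of the two sides.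

For this step the calculation gives a reaction energy of 22.6 kcal/mol at M06-2X/def2-TZVP and of 25.0 kcal/mol at ωB97M-V/def2-TZVP: a shift of +2.4 kcal/mol.

For this class (53 counted steps), the shift has a median of +2.3 kcal/mol, eight of ten from +2.0 kcal/mol to +2.7 kcal/mol; among those counted, this step lies inside that span.

With a further step of this class in hand, the class's rule gives that step's reaction energy at ωB97M-V/def2-TZVP as the one at M06-2X/def2-TZVP plus 2.3 kcal/mol, allowing 0.4 kcal/mol (how far that span reaches from its median); what the margin covers is the shift's spread among the counted steps, not the error of either level.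

For this step the rule yields 22.6 kcal/mol plus 2.3 kcal/mol, that is 24.9 kcal/mol; at ωB97M-V/def2-TZVP the calculation gives 25.0 kcal/mol, 0.1 kcal/mol away, inside the margin.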